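Both starting molecules carry strongly substituted reacting atoms. In the nitrile oxide `FC(F)(F)[C:6]#[N+:8][O-:9]` the carbon C6 bears a trifluoromethyl group and is joined through N8 to the terminal oxygen O9, which is drawn with a negative formal charge, while N8 is drawn with a positive one. In the alkene `O=[N+]([O-])/[CH:7]=[CH:1]/C(F)(F)F` the carbon C7 bears the nitro group and the carbon C1 bears a second trifluoromethyl group; the two substituents lie on opposite sides of the double bond as drawn. The three atoms C6, N8 and O9 can add across the two alkene carbons, and the result is a ring of five atoms that holds one oxygen and one nitrogen.

The fork lies in the orientation of the alkene. On the nitro-bearing carbon at carbon path, the bonds C6-C7 and O9-C1 form, and the product is `O=[N+]([O-])[C@@H:7]1[C:6](C(F)(F)F)=[N:8][O:9][C@H:1]1C(F)(F)F`, with the nitro group on the ring carbon that stands between two carbons. On the nitro-bearing carbon at oxygen path, the bonds C6-C1 and O9-C7 form, and the product is `O=[N+]([O-])[C@H:7]1[O:9][N:8]=[C:6](C(F)(F)F)[C@@H:1]1C(F)(F)F`, with the nitro group on the ring carbon next to the ring oxygen. In either product the triple bond drawn between C6 and N8 has become a double bond, and the alkene carbons are joined by a single bond. In both paths the reacting atoms form a ring of five atoms at the transition state.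

What would one expect from the structures alone? The forecaster reasoned that the nitro group would dominate the character of the alkene, and that the empty orbital of the alkene would be concentrated on C1. It reasoned that C7 would be the carbon able to carry negative charge as the bonds form. The forecaster pictured O9 as the nucleophilic end of the nitrile oxide and C6 as its electrophilic end. To the forecaster, joining O9 to C1 and C6 to C7 should be the electronically suited pairing. The opposite orientation was thought to be mismatched, and the forecaster argued that it would leave developing charge on C1 with only the inductive help of the trifluoromethyl group. The demands of space were expected to be balanced between the two orientations. The forecaster expected that the nitro-bearing carbon at carbon path would have the lower barrier.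

For what follows, energies are given in electronic energy at ωB97M-V/def2-TZVP//B3LYP-D3(BJ)/def2-SVP in the gas phase, unless something else is named, and a barrier is counted from the separated molecules. On the barriers, the blind forecast that the nitro-bearing carbon at carbon path would have the lower barrier does not hold: the barrier in electronic energy above the separated molecules at ωB97M-V/def2-TZVP//B3LYP-D3(BJ)/def2-SVP in the gas phase on the nitro-bearing carbon at carbon path, 10.9 kcal/mol, and that on the nitro-bearing carbon at oxygen path, 10.1 kcal/mol, are about the same. Set side by side, the barrier in electronic energy above the separated molecules at ωB97M-V/def2-TZVP//B3LYP-D3(BJ)/def2-SVP in the gas phase of the nitro-bearing carbon at oxygen path and that of the nitro-bearing carbon at carbon path lie 0.8 kcal/mol apart, which counts as about the same. As a verdict, the nitro-bearing carbon at oxygen path and the nitro-bearing carbon at carbon path lie too close to name a winner.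

The next question is what the two saddle points look like. Throughout, by bond order is meant the Wiberg bond order in the IAO basis, by charge the IAO charge, at B3LYP-D3(BJ)/def2-SVP. In position along the path, the transition state is early in both paths. Of the two new bonds of the one orientation, C6-C7 stands at 29% of its change in bond order at the transition state of the nitro-bearing carbon at carbon path, and O9-C1 stands at 25% of its change in bond order. In the other orientation, C6-C1 stands at 32% of its change in bond order at the transition state of the nitro-bearing carbon at oxygen path, and O9-C7 stands at 21% of its change in bond order.

On the side of the nitrile oxide, the two paths are about the same in the charge on C6 and the charge on O9, all at the transition state. The alkene carbons are where the charges of the two orientations can be set against each other. The computed structure of the one path has -0.11 e on C7 at the transition state of the nitro-bearing carbon at carbon path and -0.15 e on C1. That of its rival has -0.19 e on C1 at the transition state of the nitro-bearing carbon at oxygen path and -0.07 e on C7.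

Two further comparisons remain. For the products, the reaction energy in electronic energy between the separate, relaxed molecules of the two sides at ωB97M-V/def2-TZVP//B3LYP-D3(BJ)/def2-SVP in the gas phase on the nitro-bearing carbon at carbon path, -52.7 kcal/mol, is higher than that on the nitro-bearing carbon at oxygen path, -54.2 kcal/mol. At the level of the geometries themselves, the barrier in electronic energy above the separated molecules at B3LYP-D3(BJ)/def2-SVP in the gas phase on the nitro-bearing carbon at carbon path, 6.4 kcal/mol, is higher than that on the nitro-bearing carbon at oxygen path, 5.0 kcal/mol.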